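The forecaster in this case saw the structures, the list of bonds that change and the setting of the calculation, and it saw no barrier, no length and no bond order. The reaction as drawn, with labels on the reacting atoms, is `C1C[NH+:10]([C@@:6](c2cc3c(n2Cc2ccc(C(C)(C)C)nc2)cc(Cl)cc3)([O-:1])OC)CC1.c1[c:7]([nH:5]ccc1)=[O:9]>>c1(Cn2c([C@@:6]([OH:1])([N:10]3CCCC3)OC)cc3ccc(cc32)Cl)cnc(C(C)(C)C)cc1.[OH:9][c:7]1[n:5]cccc1`.

What happens here is a proton relay via 2-pyridone which converts a zwitterionic tetrahedral adduct into the neutral form.

In the substrate, C6 bears the methoxy group, a ring carbon of the chlorinated bicycle, O1 with a formal negative charge and N10 with a formal positive charge. N10 belongs to a five-membered ring and carries H10. In the pyridone, N5 carries H5 and is bonded to C7, which carries O9 as a carbonyl oxygen. Two bonds form, O1-H5 and H10-O9, and two break, N10-H10 and N5-H5. In the product `[OH:1][C@@:6](OC)([N:10]1CCCC1)c1n(Cc2ccc(nc2)C(C)(C)C)c2cc(Cl)ccc2c1`, O1 carries the former H5 and N10 is neutral; in the product `c1[n:5][c:7]([OH:9])ccc1`, O9 carries the former H10 and N5 holds no hydrogen.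

The forecaster pictured the pyridone as a shuttle with two working ends. It reasoned that the charge-separated substrate should be poorly stabilised in the gas phase. It argued that neutralising the alkoxide and the ammonium group should release much energy. It judged that this release should outweigh the cost of the tautomer change in the shuttle. The forecaster concluded that so strong a release should hold the barrier down.

For the two protons, the forecaster reasoned that the oxyanion should be the strongest base present. It expected H5 to be the further transferred proton at the saddle point, with N5-H5 clearly stretched and H5 close to O1. The forecaster thought that growing pyridonate character at N5 should raise the basicity of O9 and should draw H10 from N10. It expected H10 to be less far transferred than H5. It also expected a moderate stretch of N10-H10, because a separated ion pair should be unfavourable in the gas phase.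

From here on the account is the calculation's.

The source of the structures and energies is a neural network potential, OrbMol v2. For everything that comes next, values are gas-phase electronic energy, measured from the minimum on the reactant side; at the reactant end the molecules form a single complex.

The step as drawn has a reaction energy of -2.5 kcal/mol from start to end of the path, where the products remain together as one complex. How high does the saddle point stand? The step comes out with a barrier that comes to 4.6 kcal/mol. The blind forecast of 3.0 kcal/mol for the barrier lay 1.6 kcal/mol too low. Just one starting arrangement and conformer of the partners was followed.

The bonds themselves are the next question. Bond orders are Wiberg values, by GFN2-xTB. The two new bonds come with a bond order of 0.48 for O1-H5 at the saddle point and a bond order of 0.18 for H10-O9. The same two bonds measure an O1-H5 distance of 1.17 Å at the saddle and an H10-O9 distance of 1.50 Å at the saddle point. The finished bonds measure an O1-H5 distance of 0.99 Å at the product end of the path and an H10-O9 distance of 1.00 Å at the end of the path.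

Around C6 the calculation places a bond order of 1.13 for C6-O1 in the transition state and a bond order of 0.80 for C6-N10. The carbonyl of the pyridone has a bond order of 1.39 for O9-C7.

That leaves the two bonds that break, which carry a bond order of 0.70 for N10-H10 and a bond order of 0.38 for N5-H5. On the ammonium side the computation yields an N10-H10 distance of 1.04 Å at the reactant end of the path and an N10-H10 distance of 1.09 Å at the transition state. The forecast of 1.20 Å for N10-H10 lay 0.11 Å too long. On the pyridone side the optimised structures have an N5-H5 length of 1.04 Å in the path's first minimum and an N5-H5 distance of 1.33 Å at the transition state. The guess of 1.35 Å for N5-H5 turned out 0.02 Å too long. The potential imitates ωB97M-V with def2-TZVPD. The energy of the saddle point was lowered by three tenths of a kcal/mol, to agree with DFT on similar steps. Electronic energies contain no zero-point energy, while a hydrogen moves in this step.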